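`[H]/N=[C:8](\[O:7]C)[CH:9](N)[CH:2]=C`

The bonds C2-O7, C9-C2 and C8-O7 are the ones to make and break in `[H]/N=[C:8](\[O:7]C)[CH:9](N)[CH:2]=C>>N=[C:8]=[CH:9]N.C=[CH:2][O:7]C`. A class here gathers steps in which the same bonds change; in this step a carbon-oxygen bond forms, a carbon-carbon bond breaks, a carbon-oxygen bond breaks and a carbon-carbon single bond becomes a double bond; its fellow members are steps that start from one molecule, from two public data sets, recomputed here. In the steps of one class the same bonds change and the same ones share an atom; the members have at most 10 non-hydrogen atoms.

C2-O7 forms, while C9-C2 and C8-O7 break, and C9-C8 rises to a double bond. The single reactant, `[H]/N=[C:8](\[O:7]C)[CH:9](N)[CH:2]=C`, is a methyl imidate. C8 is its imidate carbon: it carries a double bond to a nitrogen that bears one hydrogen, a single bond to O7 and a single bond to C9. O7 bears the methyl group. C9 is a saturated carbon with three substituents besides C8: an amino group, one hydrogen and C2. C2 is the inner carbon of a vinyl group, with one hydrogen and a double bond to a terminal methylene. In the reactant, C8 and C9 lie between O7 and C2, and no bond joins those two atoms. At the saddle point the reacting atoms C2, O7, C8 and C9 form a ring of four atoms. The step yields two molecules. One is `N=[C:8]=[CH:9]N`, an amino-substituted ketenimine, in which C8 now has two double bonds, one to nitrogen and one to C9. The other is `C=[CH:2][O:7]C`, methyl vinyl ether, in which C2 bears O7 in the place of C9.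

In this class one molecule passes through the saddle point; level, geometries and harmonic frequencies: B3LYP-D3(BJ)/def2-SVP; an ideal gas, 298.15 K, 1 atm; barriers count from the minimum at the reactant end of the path. Zero-point energy, thermal enthalpy and entropy all change on the way up; the first two changes, and minus the temperature times the third, make the electronic barrier a free energy of activation. This step has an electronic barrier of 96.0 kcal/mol; in free energy it stands at 91.8 kcal/mol: a correction of -4.2 kcal/mol. Taken alone the entropy term amounts to -0.5 kcal/mol; with one molecule, translation is kept and rotation nearly so, and what changes is vibration. Among 325 steps of this class the correction runs from -4.6 kcal/mol to -1.5 kcal/mol in four cases of five, with -2.8 kcal/mol as its median; the step told here lies inside that range. An estimate for a further step of the class: its electronic barrier with 2.8 kcal/mol taken off, give or take 1.8 kcal/mol; at least four counted steps in five bear that out. Applied here the rule yields 93.2 kcal/mol, the calculation 91.8 kcal/mol; that leaves 1.4 kcal/mol, which is inside the margin.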